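`O=[C:5]=[CH:3]F.CC(C)(C)OC[CH:4]=[O:8]>>CC(C)(C)OC[C@H:4]1[C@H:3](F)[C:5](=O)[O:8]1`

`CO[CH:3]=[C:5]=O.CC(C)(C)OC[CH:4]=[O:8]>>CO[C@@H:3]1[C:5](=O)[O:8][C@H:4]1COC(C)(C)C`

Taken from left to right as drawn, the one reaction is a [2+2] cycloaddition of a ketene with a carbonyl compound to a beta-lactone and so is the other.

Both the fluoro member and the methoxy member take the same aldehyde on the left-hand side, with its carbonyl carbon C4 double-bonded to O8 and carrying a tert-butoxymethyl group. Its partner on that side is a ketene in each case: C5 carries the ketene oxygen and is double-bonded to C3, and C3 bears one hydrogen and the varied group. The right-hand side of each reaction is a single molecule, a beta-lactone whose four-membered ring runs through C3, C4, O8 and C5. The changes of bonds are the same for both members. C3-C4 forms and C5-O8 forms; these are the two bonds that the right-hand side has and the left-hand side has not. No connection between two atoms is lost: C3-C5 drops to a single bond, and C4-O8 drops to a single bond. The one group that is changed is the group on C3, a fluorine atom in the fluoro member and a methoxy group in the methoxy member. On the left-hand side it stands directly on C3, an atom whose bonds change, and on the right-hand side it stands on that same atom, now a ring carbon bonded to C4 and C5.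

For both members the reaction energy is taken between the separate, relaxed molecules of the two sides, right-hand side less left-hand side; only the kind of energy changes; level and medium stay B3LYP-D3(BJ)/def2-SVP and the gas phase; which member has the lower, that is the more negative, reaction energy is said only for differences above 1.0 kcal/mol; the four numbers rest on the structures optimised at B3LYP-D3(BJ)/def2-SVP, on which the harmonic frequencies are computed at the same level; the zero-point-corrected energy of a molecule is its electronic energy together with what its harmonic vibrations hold at absolute zero.

The reaction energies in electronic energy are -47.6 kcal/mol (the fluoro member) and -43.3 kcal/mol (the methoxy member): the fluoro member is lower in reaction energy by 4.3 kcal/mol.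

In the zero-point-corrected energy the reaction energy of the fluoro member is -42.7 kcal/mol and that of the methoxy member -38.4 kcal/mol; the fluoro member's reaction energy is the lower of the two, by 4.3 kcal/mol.

Run the methoxy member's reaction forwards and the fluoro member's backwards, on paper: the energy of that exchange is the methoxy member's reaction energy less the fluoro member's.

The fluoro member's reaction energy shifts by +4.9 kcal/mol between electronic energy and the zero-point-corrected energy; the methoxy member's shifts by +4.9 kcal/mol; the difference is +4.3 kcal/mol both times: unchanged to the tenth.

Within the class (461 counted pairs from 357 reactions), by size, reaction energies shift by 4.8 kcal/mol in the median and differences change by 0.2 kcal/mol; eight in ten differences change by no more than 0.4 kcal/mol; ranking is possible in electronic energy for 393 pairs: in the zero-point-corrected energy the ranking comes out the same in 388, opposite in none, too close to call in 5; that count includes this pair.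

Given a further pair from this class, the difference in electronic energy serves as the estimate in the zero-point-corrected energy, to within 0.4 kcal/mol eight times out of ten; in 388 of the 393 ranked pairs the lower member stays the same; one reaction energy alone shifts by 4.8 kcal/mol in the median, at least double the 0.2 kcal/mol of a difference; the counts compare one setting with the other and give no verdict on the harmonic treatment.

The rule holds exactly here: the difference is the same to the tenth at both settings; the ranking is the same both times: the fluoro member lies lower in electronic energy and in the zero-point-corrected energy.

How often such an estimate holds was counted on some computed cases of the class; for further cases it may hold less often.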